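Start with the groups on the reacting atoms, as drawn: `C[N+:3](C)([O-:6])[CH2:8]/[CH:7]=[CH:5]/C1CCC1>>C[N:3](C)[O:6][C@@H:5](C1CCC1)[CH:7]=[CH2:8]`. The step drawn here, read from left to right, is a [2,3]-Meisenheimer rearrangement of an allylic amine oxide. In the reactant `C[N+:3](C)([O-:6])[CH2:8]/[CH:7]=[CH:5]/C1CCC1`, N3 carries two methyl groups, the oxygen O6 and the methylene carbon C8, and it bears the formal positive charge. O6 bears the formal negative charge and has no other partner. C8 is joined to C7, which has one hydrogen and a trans double bond to C5. C5 carries one hydrogen and a cyclobutyl group, a four-membered carbon ring. In the product `[CH2:8]=[CH:7][C@@H:5]([O:6][N:3](C)C)C1CCC1`, O6 links N3 to C5, and no atom of that chain carries a formal charge. The C5-O6 bond forms and the C8-N3 bond breaks. C5-C7 drops to a single bond and C7-C8 rises to a double bond, which leaves a vinyl group on C5 beside the cyclobutyl group. C5 bears four different groups in the product, the hydrogen, O6, the vinyl group and the cyclobutyl group, and the drawing gives it one configuration. Every barrier is taken from the reactant at its lowest located minimum; barriers are told in electronic energy, at B3LYP-D3(BJ)/def2-SVP; nothing was optimised in a solvent model: the gas-phase geometries are kept, and the energy in such a model is computed on them as they are. This step's barrier stands at 16.4 kcal/mol in a conductor-like polarizable continuum model of acetonitrile and at 15.0 kcal/mol in the SMD (solvation model based on density) continuum model of acetonitrile, a shift of -1.4 kcal/mol with the change of model. In the class as counted, 43 steps, this change of model moves the barrier by -1.0 kcal/mol in the median; -1.5 kcal/mol to -0.8 kcal/mol covers eight of ten steps; this step is one of the counted; it lies within that span. Where a further step of this class comes in, take 1.0 kcal/mol off the value in the conductor-like model of acetonitrile, and the result estimates that step's barrier in the SMD model of acetonitrile; the margin on that is 0.5 kcal/mol, the farthest that the span runs from its median; no error of a continuum model is in that margin, only the spread of the shift. Carried out on this step, the rule gives 16.4 kcal/mol less 1.0 kcal/mol, that is 15.4 kcal/mol, and the calculation in the SMD model of acetonitrile has 15.0 kcal/mol, so that 0.4 kcal/mol lies between the two, inside the margin; had nothing been taken off, 1.4 kcal/mol would lie between the two. On the same geometries the more reliable ωB97M-V/def2-TZVP puts this step's gas-phase barrier 11.3 kcal/mol higher than B3LYP-D3(BJ)/def2-SVP does.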